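In the labelled reaction `C/[N+:4]([CH2-:9])=[CH:1]\[C:6](C)=O.COCC[C:8]#[CH:2]>>COCC[C:8]1=[CH:2][C@H:1]([C:6](C)=O)[N:4](C)[CH2:9]1`, the left-hand molecule carries an acetyl group on C1 and a methyl group on N4, and the right-hand molecule carries a methoxyethyl chain on C8. The step drawn here, read from left to right, is a 1,3-dipolar cycloaddition of an azomethine ylide to an alkyne. The ylide `[CH2-:9]/[N+:4](C)=[CH:1]/[C:6](C)=O` presents three atoms to its partner: C9, a methylene end with a formal negative charge; N4, with the formal positive charge; and C1, joined to N4 by a double bond and bearing one hydrogen and the acetyl group, whose carbonyl carbon is C6. The alkyne `[CH:2]#[C:8]CCOC` is terminal: C2 bears one hydrogen, and C8 bears the chain, with its ether oxygen two carbons away from C8. Two bonds form, each joining an end of the ylide to an end of the alkyne: C1-C2 and C9-C8. The product `COCC[C:8]1=[CH:2][C@H:1]([C:6](C)=O)[N:4](C)[CH2:9]1` contains a new five-membered ring made up of C1, C2, C8, C9 and N4. C2-C8, a triple bond in the alkyne, is a double bond in this ring, and C1-N4, a double bond in the ylide, is a single bond. N4 is now a neutral amine nitrogen, and C1, with its hydrogen, its acetyl group, N4 and C2, is a stereocentre. Both barriers count from the separated molecules, at B3LYP-D3(BJ)/def2-SVP, with geometries and harmonic frequencies of that level, as ideal gases at 298.15 K and 1 atm each; in this class two molecules meet at the saddle point. A free energy of activation holds more than the electronic barrier: the changes in zero-point energy and thermal enthalpy, and the entropy change times minus the temperature. The electronic barrier of this step, 4.6 kcal/mol, becomes 17.3 kcal/mol in free energy: the correction amounts to +12.7 kcal/mol. Taken alone the entropy term amounts to +12.1 kcal/mol; joining two freely moving molecules into one unit at the saddle point trades translation and rotation for vibration. The median of the corrections over 209 counted steps of this class is +13.2 kcal/mol; between +11.9 kcal/mol and +15.4 kcal/mol lie four of five; the step told here lies inside that range. For a further step of the class: its electronic barrier plus 13.2 kcal/mol, margin 2.2 kcal/mol: enough in at least four of five counted steps. The rule's answer for this step is 17.8 kcal/mol, the calculated barrier 17.3 kcal/mol; they part by 0.5 kcal/mol: inside the margin.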